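Take the groups on and next to the reacting atoms, and read them off the drawing of the step: `Fc1ccc([C:2]#[N+:6][CH2-:3])cc1.C[C:5]#[C:8]c1ccoc1>>C[C:5]1=[C:8](c2ccoc2)[CH2:3][N:6]=[C:2]1c1ccc(F)cc1`. As drawn, from left to right, this step is a 1,3-dipolar cycloaddition of a nitrile ylide to an alkyne.

What do you find on the left? In the ylide, C2 carries a benzene ring with a fluorine para to it, and C2 is triply bonded to N6, which has the formal positive charge. N6 is bonded to C3, a methylene end with the formal negative charge. And the alkyne? Its triple bond runs between C5 and C8. C5 carries a methyl group, and C8 carries a furan ring, joined through a ring carbon that is not next to the oxygen.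

What stands on the right? You see one neutral molecule with a five-membered ring, made up of C2, C5, C8, C3 and N6. Which bonds are new? There are two. C2-C5 forms between the carbon with the fluorinated benzene ring and the carbon with the methyl group. C3-C8 forms between the methylene carbon and the carbon with the furan ring. Which bonds are gone? As drawn, no bond between two atoms breaks. C5-C8 is a triple bond on the left and a double bond in the ring. The ring's carbon-nitrogen double bond stands on the carbon with the fluorinated benzene ring, and N6 and C3 carry no formal charge on the right.

Both levels are run on one set of geometries, from B3LYP-D3(BJ)/def2-SVP; the comparison is of electronic energies in the gas phase; a reaction energy is the difference between the separate, relaxed molecules of the two sides. This step's reaction energy is -89.7 kcal/mol at B3LYP-D3(BJ)/def2-SVP and -93.7 kcal/mol at ωB97M-V/def2-TZVP; that is a shift of -4.0 kcal/mol. Within the class, over 296 counted steps, the median shift is -2.9 kcal/mol and eight of ten fall between -4.5 kcal/mol and -2.2 kcal/mol; among those counted, this step lies inside that span. For a further step of this class, the class's rule gives its reaction energy at ωB97M-V/def2-TZVP as the one at B3LYP-D3(BJ)/def2-SVP less 2.9 kcal/mol, usually to within 1.6 kcal/mol, that span's farthest reach from its median; what the margin covers is the shift's spread among the counted steps, not the error of either level. Worked on this step, -89.7 kcal/mol less 2.9 kcal/mol makes -92.6 kcal/mol, where ωB97M-V/def2-TZVP gives -93.7 kcal/mol, 1.1 kcal/mol away, inside the margin.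

How often such an estimate holds was counted on some computed cases of the class; for further cases it may hold less often.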